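Notes to self on the acyl shift in `CC[C:9](=O)[CH:2]=[O:5]`, going to `[CH-]=[O+]C(=O)CC`.

The forecaster thought at once of the propanoyl group sliding from the formyl carbon over to the formyl oxygen. The drawn structures say what has to happen. C9-C2 breaks and C9-O5 forms, so C9 ends up on oxygen. In the product as drawn, O5 bears a formal positive charge and C2 a formal negative one. The reacting atoms C9, C2 and O5 make up a ring of three atoms at the saddle point. With labels the step is `CC[C:9](=O)[CH:2]=[O:5]>>CC[C:9](=O)[O+:5]=[CH-:2]`.

Now the reasoning from the structures alone. The forecaster judged the product to be much less stable than the dicarbonyl it comes from. It reasoned that a saddle point on the way to such a product should look like that product. The old carbon-carbon bond would then be stretched well past a normal single bond, and the new carbon-oxygen bond should already be close to its final length. On the energy side, the forecaster pictured the migrating unit as acylium-like, with its own carbonyl expected to help C9 carry positive character while it bridges. The forecaster argued that C2 would have to take on carbanion character with no substituent to steady it. It thought that putting positive charge on O5 should be costly as well. The forecaster concluded that nothing in the molecule would offset these costs, so the barrier was expected to be very large.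

On to the calculation, geometry to begin with. The bond that has to go starts with C9-C2 at 1.54 Å at the reactant end of the path. The optimised saddle point has C9-C2 at 1.87 Å at the transition state. The forecast of 1.95 Å for C9-C2 was 0.08 Å too long, which counts as a hit. The new bond comes next: the same structure shows C9-O5 at 1.62 Å, and the path ends with C9-O5 at 1.45 Å at the product end of the path. For this distance, the blind forecast of 1.80 Å for C9-O5 at the transition state was 0.18 Å too long.

How far have the bonds come at that point? A convention is needed for this: bond orders are Wiberg bond orders in the IAO basis and charges are IAO charges, at B3LYP-D3(BJ)/def2-SVP. The saddle point has C9-O5 with a bond order of 0.56 at the transition state and C9-C2 with a bond order of 0.42. The formyl bond is touched too, with C2-O5 with a bond order of 1.66. Expressed as progress, C9-O5 has made 62% of its change in bond order, and C9-C2 has made 56% of its change in bond order. Over both, the two forming and breaking bonds have made 59% of their change in bond order on average. The analysis also yields a synchronicity of 0.94 at the transition state, and the path runs in one stage. As to where the saddle point lies along the path, the blind forecast that the transition state would be late does not hold: the transition state is central.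

Charges, each atom set beside its starting value. The formyl carbon goes from C2 with a charge of 0.22 e at the reactant end of the path to C2 with a charge of -0.02 e at the transition state. The migrating carbon goes from C9 with a charge of 0.33 e at the reactant end of the path to C9 with a charge of 0.49 e at the transition state. The oxygen goes from O5 with a charge of -0.34 e at the reactant end of the path to O5 with a charge of -0.27 e at the transition state.

Energies are what is left. The convention for them: barriers are counted from the minimum at the reactant end of the path; unless something else is named they are given in electronic energy, in the gas phase, at ωB97M-V/def2-TZVP//B3LYP-D3(BJ)/def2-SVP. From end to end the calculation finds a reaction energy in electronic energy between the minima at the two ends of the path at ωB97M-V/def2-TZVP//B3LYP-D3(BJ)/def2-SVP in the gas phase that comes to 52.2 kcal/mol. Two other functionals, for my own reference: one gives a barrier in electronic energy above the minimum at the reactant end of the path at B3LYP-D3(BJ)/def2-SVP in the gas phase that comes to 67.8 kcal/mol. The other gives a barrier in electronic energy above the minimum at the reactant end of the path at M06-2X/def2-TZVP//B3LYP-D3(BJ)/def2-SVP in the gas phase that comes to 66.0 kcal/mol. The value to keep for this step is a barrier in electronic energy above the minimum at the reactant end of the path at ωB97M-V/def2-TZVP//B3LYP-D3(BJ)/def2-SVP in the gas phase that comes to 65.4 kcal/mol. The blind forecast of 62.0 kcal/mol for the barrier in electronic energy above the minimum at the reactant end of the path at ωB97M-V/def2-TZVP//B3LYP-D3(BJ)/def2-SVP in the gas phase was 3.4 kcal/mol too low.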